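The ketene `C[CH:3]=[C:8]=O` carries a methyl group and one hydrogen on C3, and C8, which lies between C3 and the oxygen, has no further substituent. The alkene `CCO[CH:6]=[CH2:1]` carries an ethoxy group, attached through its oxygen, and one hydrogen on C6, while C1 is a methylene end with two hydrogens. The reaction as drawn is `C[CH:3]=[C:8]=O.CCO[CH:6]=[CH2:1]>>CCO[C@@H:6]1[C:8](=O)[C@@H:3](C)[CH2:1]1`. The step drawn here, read from left to right, is a [2+2] cycloaddition of a ketene with an alkene to a cyclobutanone.

Each of the four reacting carbons has a distinct partner in the drawn product. C3, the methyl-bearing carbon of the ketene, is joined to C1, the methylene end of the alkene, so C3-C1 is a new bond. C8, the carbon that holds the ketene oxygen, is joined to C6, the ethoxy-bearing carbon, so C8-C6 is a new bond. Two bonds form, each linking a carbon of the ketene to a carbon of the alkene. C3-C8 drops to a single bond, and C6-C1 drops to a single bond. The double bond between C8 and its oxygen stands in the product as it stands in the ketene, and the ethyl group stays attached through the same oxygen. No atom leaves: the atoms of both reactants all appear in the one product, and none of the three structures carries a formal charge. The product `CCO[C@@H:6]1[C:8](=O)[C@@H:3](C)[CH2:1]1` holds a new four-membered ring of C6, C8, C3 and C1, in which C8 is now a ring carbonyl carbon, C3 bears the methyl group and one hydrogen, C6 bears the ethoxy group and one hydrogen, and C1 bears two hydrogens. C3 and C6 are drawn as stereocentres, each with a defined configuration.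

Counted from the separated molecules: electronic energies, gas phase, geometries from B3LYP-D3(BJ)/def2-SVP throughout. The barrier of this step: 28.7 kcal/mol at M06-2X/def2-TZVP; 28.4 kcal/mol at ωB97M-V/def2-TZVP; the move, -0.3 kcal/mol. Among the 86 steps of its class computed alike the median move is +0.1 kcal/mol; between -0.5 kcal/mol and +0.5 kcal/mol lie eight of ten: this step lies inside that span. The class's median move, +0.1 kcal/mol, is small: what counts on a next step of this class computed alike is the allowance: the barrier at M06-2X/def2-TZVP with the median added came within 0.6 kcal/mol of the barrier at ωB97M-V/def2-TZVP in eight of ten or more of these steps. On this step itself 28.7 kcal/mol with the median added gives 28.8 kcal/mol, 0.4 kcal/mol from the 28.4 kcal/mol at ωB97M-V/def2-TZVP: within that allowance.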